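The ring of atoms in which the bonds change has five members at the saddle point of this step: `COC(=O)[C:2]#[N+:8][N-:9]C.CC(C)[C:7]#[CH:6]>>COC(=O)[c:2]1[n:8][n:9](C)[c:7](C(C)C)[cH:6]1`. As drawn, from left to right, this step is a 1,3-dipolar cycloaddition of a nitrile imine to an alkyne. C2, N8 and N9 belong to `C[N-:9][N+:8]#[C:2]C(=O)OC`, a chain in which C2 bears the ester group and is triple-bonded to N8, which carries the plus charge. N9, at the end of the chain, carries the minus charge and a methyl group. C6 and C7 belong to `[CH:6]#[C:7]C(C)C`, where C6 is the end carbon with its hydrogen and C7 bears the isopropyl group.

Two bonds form, C2-C6 and N9-C7, and these two close the ring of the product. Reading the right side of the drawing, the ester group stands on C2, the isopropyl group stands on C7 next to N9 with its methyl group, and C6 keeps its hydrogen between C2 and C7. The bonds C2-N8 and C6-C7, both drawn triple on the left, are ring bonds on the right. Neither formal charge remains in the product as drawn.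

When I plan a reaction, I want two things from a calculation. How high is the climb to that saddle point, and how much energy does the whole step release? The saddle point and the minima on both sides were optimised at B3LYP-D3(BJ)/def2-SVP, and every other level here is a single point on those structures. The setting, unless another is named: electronic energy, B3LYP-D3(BJ)/def2-SVP, the gas phase, with a barrier measured from the separated molecules. The optimised structures give a 2.5 kcal/mol barrier at B3LYP-D3(BJ)/def2-SVP in the gas phase, in electronic energy, above the separated molecules. For the whole step they give a -113.7 kcal/mol reaction energy at B3LYP-D3(BJ)/def2-SVP in the gas phase, in electronic energy, between the separate, relaxed molecules of the two sides.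

How far apart do the levels stand for this one saddle point? What does a second level make of the same structures? The next single point brings a 5.7 kcal/mol barrier at M06-2X/6-31G(d)//B3LYP-D3(BJ)/def2-SVP in the gas phase, in electronic energy, above the separated molecules. Across the whole step it brings a -120.5 kcal/mol reaction energy at M06-2X/6-31G(d)//B3LYP-D3(BJ)/def2-SVP in the gas phase, in electronic energy, between the separate, relaxed molecules of the two sides. Set against B3LYP-D3(BJ)/def2-SVP, M06-2X/6-31G(d)//B3LYP-D3(BJ)/def2-SVP raises the barrier, counted from the separated molecules, by 3.2 kcal/mol; both barriers are in electronic energy in the gas phase.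

And a third level, on those same structures? Here the climb comes out as an 8.0 kcal/mol barrier at ωB97X-D/6-311+G(d,p)//B3LYP-D3(BJ)/def2-SVP in the gas phase, in electronic energy, above the separated molecules. The whole step comes out as a -116.0 kcal/mol reaction energy at ωB97X-D/6-311+G(d,p)//B3LYP-D3(BJ)/def2-SVP in the gas phase, in electronic energy, between the separate, relaxed molecules of the two sides. Set against B3LYP-D3(BJ)/def2-SVP, ωB97X-D/6-311+G(d,p)//B3LYP-D3(BJ)/def2-SVP raises the barrier, counted from the separated molecules, by 5.5 kcal/mol; both barriers are in electronic energy in the gas phase.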